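`COC(=O)C[C:9]1([Cl:2])[N:5]=[N:4]1>>COC(=O)C[C:9][Cl:2].[N:5]#[N:4]`

`FC(F)(F)OC[C:9]1([Cl:2])[N:5]=[N:4]1>>FC(F)(F)OC[C:9][Cl:2].[N:5]#[N:4]`

Taken from left to right as drawn, the one reaction is a loss of dinitrogen from a diazirine to a carbene and so is the other.

Same in the methoxycarbonyl member and the trifluoromethoxy member: the left-hand side is a single molecule with a three-membered diazirine ring, and that ring carries a chlorine. Ring atoms are C9, N4 and N5; the chlorine is Cl2, on C9. The right-hand side in each case is two separate molecules: dinitrogen, made of N4 and N5, and a carbene with C9 as its carbene carbon, bonded to two neighbours, Cl2 and a methylene carbon. In both members C9-N5 and C9-N4 break, so the ring is gone and nothing links C9 to either nitrogen on the right. N5-N4 is drawn double on the left and triple on the right. No bond appears between atoms that were unbonded on the left. The one changed group hangs on the methylene carbon: methoxycarbonyl in the methoxycarbonyl member, attached through its carbonyl carbon; trifluoromethoxy in the trifluoromethoxy member, attached through its oxygen. On both sides that group is one carbon away from C9, with the methylene in between, and on the right the carbene carries it.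

The reaction energies compared are electronic ones, for the gas phase; both reaction energies are defined alike: the difference between the separate, relaxed molecules of the two sides, with the left-hand side subtracted; reaction energies are ranked with their signs, the more negative being the lower, and not ranked at 1.0 kcal/mol or less apart; the four numbers rest on the structures optimised at B3LYP-D3(BJ)/def2-SVP.

The reaction energies at B3LYP-D3(BJ)/def2-SVP are 15.0 kcal/mol (the methoxycarbonyl member) and 11.7 kcal/mol (the trifluoromethoxy member): a difference of 3.3 kcal/mol, and the trifluoromethoxy member lies lower.

Taken at B3LYP-D3(BJ)/def2-TZVP, the reaction energy is 6.5 kcal/mol in the methoxycarbonyl member's case and 3.6 kcal/mol in the trifluoromethoxy member's; the trifluoromethoxy member's reaction energy is the lower of the two, by 2.9 kcal/mol.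

The difference, the trifluoromethoxy member's reaction energy less the methoxycarbonyl member's, is what a formal exchange would cost or give: the trifluoromethoxy member's reaction forwards together with the methoxycarbonyl member's backwards.

The step from B3LYP-D3(BJ)/def2-SVP to B3LYP-D3(BJ)/def2-TZVP changes the reaction energy of the methoxycarbonyl member by -8.5 kcal/mol and that of the trifluoromethoxy member by -8.1 kcal/mol; the difference was -3.3 kcal/mol and becomes -2.9 kcal/mol: a change of 0.4 kcal/mol.

For this class the count runs over 102 pairs, which draw on 78 reactions: a reaction energy shifts by 7.7 kcal/mol in the median, a difference by 0.4 kcal/mol (sizes only); eight in ten differences change by 0.8 kcal/mol at most; of 64 pairs with a lower member at B3LYP-D3(BJ)/def2-SVP, that member is still the lower at B3LYP-D3(BJ)/def2-TZVP in 55, the other one in none, and the call is too close in 9; that count includes this pair.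

For one more pair from the class, the difference at B3LYP-D3(BJ)/def2-SVP serves as the estimate at B3LYP-D3(BJ)/def2-TZVP, to within 0.8 kcal/mol eight times out of ten; the ranking is kept in 55 of 64 ranked pairs; single reaction energies are shifted at least twice as much, 7.7 kcal/mol against 0.4 kcal/mol in the median; the 0.8 kcal/mol reflects how the differences scatter, not how accurate either level is.

This pair's own difference changes by 0.4 kcal/mol between the two settings, within the rule's 0.8 kcal/mol; at B3LYP-D3(BJ)/def2-SVP as at B3LYP-D3(BJ)/def2-TZVP, the lower reaction energy belongs to the trifluoromethoxy member.

How often such an estimate holds was counted on some computed cases of the class; for further cases it may hold less often.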